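Two bonds have to be made in `CS(=O)(=O)[N:5]=[N+:4]=[N-:9].FC(F)(F)[C:7]#[C:1]C(F)(F)F>>CS(=O)(=O)[n:5]1[n:4][n:9][c:1](C(F)(F)F)[c:7]1C(F)(F)F`: N5-C7 joins the sulfonyl-bearing nitrogen of the azide to one alkyne carbon, and N9-C1 joins the terminal nitrogen to the other. No bond is drawn as breaking outright. N4 stays bonded to both N5 and N9, and C7 stays bonded to C1, with each of these links now lying inside the new ring. The product carries a five-membered ring of three nitrogen atoms and two carbon atoms, with a trifluoromethyl group on each carbon and the methylsulfonyl group on a nitrogen.

The step drawn here, read from left to right, is a 1,3-dipolar cycloaddition of an azide to an alkyne.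

What, then, is the barrier of this step? A saddle point has one geometry, yet its height can be quoted in several ways. Which kind of energy is meant, and from which starting point is the climb counted? How far apart do the resulting values lie?

The setting, unless another is named: electronic energy, ωB97M-V/def2-TZVP//B3LYP-D3(BJ)/def2-SVP, the gas phase, with a barrier measured from the separated molecules. For this saddle point the calculation finds a barrier of 18.0 kcal/mol in electronic energy above the separated molecules at ωB97M-V/def2-TZVP//B3LYP-D3(BJ)/def2-SVP in the gas phase. The first correction brings a barrier of 18.6 kcal/mol in electronic energy with zero-point energy above the separated molecules at ωB97M-V/def2-TZVP//B3LYP-D3(BJ)/def2-SVP in the gas phase. Next in the sequence comes a barrier of 18.3 kcal/mol in enthalpy above the separated molecules at ωB97M-V/def2-TZVP//B3LYP-D3(BJ)/def2-SVP in the gas phase.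

The free energy of activation is the free energy of the transition state minus that of the reactants, taken in a chosen standard state at a chosen temperature. The first such value is a barrier of 31.8 kcal/mol in free energy (harmonic, 1 atm) above the separated molecules at ωB97M-V/def2-TZVP//B3LYP-D3(BJ)/def2-SVP in the gas phase. A different handling of the soft vibrations brings a barrier of 32.2 kcal/mol in free energy (low modes after Grimme, 1 atm) above the separated molecules at ωB97M-V/def2-TZVP//B3LYP-D3(BJ)/def2-SVP in the gas phase. Changing the standard state in the harmonic treatment gives a barrier of 29.9 kcal/mol in free energy (harmonic, 1 M) above the separated molecules at ωB97M-V/def2-TZVP//B3LYP-D3(BJ)/def2-SVP in the gas phase. The same change with the soft vibrations handled as before gives a barrier of 30.3 kcal/mol in free energy (low modes after Grimme, 1 M) above the separated molecules at ωB97M-V/def2-TZVP//B3LYP-D3(BJ)/def2-SVP in the gas phase.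

From where is the climb counted? Taken from a second zero, the climb comes to a barrier of 21.0 kcal/mol in electronic energy above the complex of the two partners at ωB97M-V/def2-TZVP//B3LYP-D3(BJ)/def2-SVP in the gas phase. The harmonic treatment on this zero gives a barrier of 25.1 kcal/mol in free energy (harmonic, 1 M) above the complex of the two partners at ωB97M-V/def2-TZVP//B3LYP-D3(BJ)/def2-SVP in the gas phase. The treatment of the low modes gives a barrier of 23.0 kcal/mol in free energy (low modes after Grimme, 1 M) above the complex of the two partners at ωB97M-V/def2-TZVP//B3LYP-D3(BJ)/def2-SVP in the gas phase. Counted from the complex of the two partners the barrier in electronic energy at B3LYP-D3(BJ)/def2-SVP in the gas phase is 6.0 kcal/mol higher than counted from the separated molecules. The depth of the complex is no sharp number here: in a double-zeta basis close partners borrow each other's basis functions, and that lowers both the complex and the transition state by a few kcal/mol against the separated molecules.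

The step leads to the ring. The path ends with a reaction energy of -62.8 kcal/mol in electronic energy between the minima at the two ends of the path at B3LYP-D3(BJ)/def2-SVP in the gas phase. The same minima show a reaction energy of -63.0 kcal/mol in electronic energy between the minima at the two ends of the path at ωB97M-V/def2-TZVP//B3LYP-D3(BJ)/def2-SVP in the gas phase.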